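Two bonds have to be made and none has to be broken in `[CH:3]#[N+:8][CH2-:2].C[C:9](C(F)(F)F)=[CH2:7]>>C[C@:9]1(C(F)(F)F)[CH2:2][N:8]=[CH:3][CH2:7]1`: C3-C7 and C2-C9 form. As drawn, from left to right, this step is a 1,3-dipolar cycloaddition of a nitrile ylide to an alkene. The nitrile ylide `[CH:3]#[N+:8][CH2-:2]` is a chain of three heavy atoms, C3, N8 and C2. Its terminal atom C3 bears one hydrogen and is joined to N8 by a triple bond. N8 bears no hydrogen and carries the formal positive charge. C2, at the other terminus, is a methylene carbon with the formal negative charge, joined to N8 by a single bond. The alkene `[CH2:7]=[C:9](C)C(F)(F)F` has two distinct ends, joined by the double bond between C7 and C9. C7 is an unsubstituted methylene end with two hydrogens. C9 bears no hydrogen and carries a methyl group and a trifluoromethyl group. Each terminus of the ylide is paired with one end of the alkene: C3, the carbon with the single hydrogen, bonds to the methylene end C7, and the methylene carbon C2 bonds to the substituted end C9. C7-C9 drops to a single bond. The product `C[C@@:9]1(C(F)(F)F)[CH2:7][CH:3]=[N:8][CH2:2]1` is a neutral five-membered ring of C9, C2, N8, C3 and C7, with no formal charges left. Its one double bond joins N8 and C3, and C3 still bears its hydrogen. C2 and C7 are ring methylene carbons. C9 is a quaternary stereocentre, drawn with one configuration, that bears the methyl and trifluoromethyl groups between these two ring carbons. Geometries from B3LYP-D3(BJ)/def2-SVP; on them electronic energies in the gas phase, barriers from the separated molecules. 4.9 kcal/mol at M06-2X/def2-TZVP, 5.0 kcal/mol at ωB97M-V/def2-TZVP: this step's barrier moves by +0.1 kcal/mol between the two. In its class, 104 steps computed alike, the same change comes to -0.2 kcal/mol in the median and to between -0.5 kcal/mol and +0.1 kcal/mol in eight of ten: this step lies at the upper edge of that span. Between M06-2X/def2-TZVP and ωB97M-V/def2-TZVP the class's median move is small, -0.2 kcal/mol: on a next step of this class computed alike it is the allowance that counts: 0.3 kcal/mol around the barrier at M06-2X/def2-TZVP with the median added, as in eight of ten or more of these steps. On this step itself 4.9 kcal/mol with the median added gives 4.7 kcal/mol, 0.3 kcal/mol from the 5.0 kcal/mol at ωB97M-V/def2-TZVP: within that allowance; taken as it is, the barrier at M06-2X/def2-TZVP misses that at ωB97M-V/def2-TZVP by 0.1 kcal/mol; this step is itself among the 104 steps counted.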